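I start with what is drawn. The diene is `C[C:7]([CH:1]=[CH2:5])=[CH2:9]`. A methyl group sits on C7. C7 is bonded to C1 and to C9, and C1 is bonded to C5. So the two open ends of the diene are C5 and C9, both methylene ends, and the methyl group stands next to C9. The partner is the alkyne `O=[N+]([O-])[C:4]#[C:3]C(F)(F)F`. C4 carries the nitro group. C3 carries the trifluoromethyl group. Neither alkyne carbon has a hydrogen. So the two ends of the triple bond differ, and the two ends of the diene differ. That gives me a fork.

Two pairings exist, and I write both down. The para path is `C[C:7]([CH:1]=[CH2:5])=[CH2:9].O=[N+]([O-])[C:4]#[C:3]C(F)(F)F>>C[C:7]1=[CH:1][CH2:5][C:4]([N+](=O)[O-])=[C:3](C(F)(F)F)[CH2:9]1`. Here C5-C4 forms and C9-C3 forms. In this product C4 stands three bonds from C7, either way round the ring. The meta path is `C[C:7]([CH:1]=[CH2:5])=[CH2:9].O=[N+]([O-])[C:4]#[C:3]C(F)(F)F>>C[C:7]1=[CH:1][CH2:5][C:3](C(F)(F)F)=[C:4]([N+](=O)[O-])[CH2:9]1`. Here C5-C3 forms and C9-C4 forms. In this product C4 stands two bonds from C7, through C9.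

The rest of the drawing is shared. In both products C1-C7 rises to a double bond. C5-C1 drops to a single bond. C7-C9 drops to a single bond. C3-C4 drops from a triple to a double bond. Each product is a ring of six carbons. I hold both paths in mind and treat them alike.

What should the structures alone suggest? The forecaster reasoned that the methyl group would make C9 the more nucleophilic end of the diene. It reasoned that the nitro group would be a stronger acceptor than the trifluoromethyl group. The forecaster thought that the lowest unoccupied orbital would be concentrated on C3. The best orbital match should then pair C9 with C3 and C5 with C4. On the meta path C9 would have to attack the carbon bearing the nitro group, and that should be a poorer charge match. The forecaster expected that the para path would have the lower barrier.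

Energies now. Unless something else is named, barriers are counted from the separated molecules and given in electronic energy, in the gas phase, at ωB97M-V/def2-TZVP//B3LYP-D3(BJ)/def2-SVP. The blind forecast that the para path would have the lower barrier does not hold: the barrier in electronic energy above the separated molecules at ωB97M-V/def2-TZVP//B3LYP-D3(BJ)/def2-SVP in the gas phase on the meta path, 8.1 kcal/mol, and that on the para path, 8.0 kcal/mol, are about the same.

I go to the saddle points, one path at a time. At both of them the reacting atoms form a ring of six atoms. Each path has two forming bonds, so I want two distances from each. I begin with the para path. C9-C3 at the para transition state, 2.29 Å, is shorter than C5-C4, 2.52 Å. On the meta path the optimised structure has C5-C3 at 2.40 Å and C9-C4 at 2.37 Å at the meta transition state.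

I take the gap between the two barriers next. The barrier in electronic energy above the separated molecules at ωB97M-V/def2-TZVP//B3LYP-D3(BJ)/def2-SVP in the gas phase of the para path and that of the meta path lie 0.1 kcal/mol apart, which counts as about the same. The para path and the meta path lie too close to name a winner.

I still want to compare the two saddle points themselves. For that I need a scale for the bonds. Bond orders are Wiberg bond orders in the IAO basis, at B3LYP-D3(BJ)/def2-SVP. Now I ask how far the forming bonds have come. The mean share of their change in bond order that the two forming bonds have made at the meta transition state, 21%, and that at the para transition state, 20%, are about the same. I place both saddle points on the path. The transition state is early in both paths.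

Next comes the balance between the two forming bonds in each ring. The synchronicity at the para transition state, 0.75, is smaller than that at the meta transition state, 0.99. On the meta side I can say it bond by bond: at the meta transition state, C5-C3 and C9-C4 are about equally far along.

I turn to the far end of each path. Both products hold the same atoms, with the nitro group and the trifluoromethyl group swapped on the ring. The reaction energy in electronic energy between the separate, relaxed molecules of the two sides at ωB97M-V/def2-TZVP//B3LYP-D3(BJ)/def2-SVP in the gas phase on the meta path, -87.3 kcal/mol, and that on the para path, -87.3 kcal/mol, are about the same.

I have one pair of barriers left to place. The barrier in electronic energy above the separated molecules at B3LYP-D3(BJ)/def2-SVP in the gas phase on the meta path, 2.8 kcal/mol, and that on the para path, 2.2 kcal/mol, are about the same.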